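At the reactant end of the path stand two separate molecules, and the reaction as drawn joins them: `C[N+:8](=[CH2:1])[N-:4]C(=O)C(F)(F)F.C[C:9]#[C:2]c1ncco1>>C[N:8]1[CH2:1][C:9](C)=[C:2](c2ncco2)[N:4]1C(=O)C(F)(F)F`. The step drawn here, read from left to right, is a 1,3-dipolar cycloaddition of an azomethine imine to an alkyne.

One partner, `C[N+:8](=[CH2:1])[N-:4]C(=O)C(F)(F)F`, has a chain of three atoms, C1, N8 and N4. C1 is a methylene carbon joined to N8 by a double bond. N8 bears a methyl group and the formal positive charge. N4 is singly bonded to N8, bears the formal negative charge and carries a carbonyl group that ends in a trifluoromethyl group. The other partner, `C[C:9]#[C:2]c1ncco1`, has a triple bond between C9 and C2. C9 carries a methyl group, and C2 carries a five-membered ring with one oxygen and one nitrogen atom.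

Reading the labels across the two molecules gives the ends that must meet: C1-C9 forms, and N4-C2 forms. C1-N8 drops to a single bond, and C9-C2 drops to a double bond. The drawn product, `C[C:9]1=[C:2](c2ncco2)[N:4](C(=O)C(F)(F)F)[N:8](C)[CH2:1]1`, holds a new five-membered ring with two adjacent nitrogen atoms and no formal charges. The atoms of that ring are C1, N8, N4, C2 and C9, in that order round it. C9 keeps its methyl group, C2 keeps its ring, N8 keeps its methyl group and N4 keeps its carbonyl group. Every atom of both molecules reappears in the product.

From here the account needs energies and bond orders. The setting, unless another is named: electronic energy, B3LYP-D3(BJ)/def2-SVP, the gas phase, with a barrier measured from the complex of the two partners. By bond order is meant the Wiberg bond order in the IAO basis, by charge the IAO charge.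

Where along the path does the transition state lie? The transition state lies at 20% of the stretch of the path in which the bonds change. How high is it? In the calculation the climb amounts to a barrier of 19.2 kcal/mol above the complex of the two partners, in electronic energy at B3LYP-D3(BJ)/def2-SVP in the gas phase. A further calculation finds a barrier of 22.9 kcal/mol above the complex of the two partners, in electronic energy at ωB97M-V/def2-TZVP//B3LYP-D3(BJ)/def2-SVP in the gas phase.

How far have the bond changes come there? Judged by how far the bond changes have come at the transition state, 27% on average (under 40% early, over 60% late), the transition state is early; the per cent of the stretch says where it lies on the way, which is another measure. Which of the two new bonds, C1-C9 or N4-C2, has come further at that point? At the transition state, N4-C2 is less advanced than C1-C9. Do the two bonds change together or one after the other? Along the path N4-C2 lags behind C1-C9. C1-C9 has made half of its change by 23% of the stretch of the path in which the bonds change, and N4-C2 has made half of its change by 60% of that stretch. The path runs in one stage.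

The atoms to watch next are N4 and C2, the pair that closes the ring. 49% of the way along the stretch of the path in which the bonds change, the electronic energy at B3LYP-D3(BJ)/def2-SVP in the gas phase lies 7.8 kcal/mol above the complex of the two partners; C1-C9 measures 1.57 Å (bond order 0.89), N4-C2 measures 2.31 Å (0.34). The ring closes with N4-C2. 99% of the way along that stretch, the energy lies at -23.9 kcal/mol; C1-C9 measures 1.52 Å (bond order 0.99), N4-C2 measures 1.48 Å (0.93). From the point at 99% of that stretch the energy has 16.4 kcal/mol yet to fall to the minimum at the product end of the path. The calculation gives a -40.3 kcal/mol reaction energy between the minima at the two ends of the path, in electronic energy at B3LYP-D3(BJ)/def2-SVP in the gas phase.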